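Two bonds have to be made in `Cl/[CH:8]=[CH:6]/[CH:9]=[CH2:2].O=C(C(F)(F)F)[C:1]1=[CH:5]CCC1>>O=C(C(F)(F)F)[C@@:1]12CCC[C@@H:5]1[C@H:8](Cl)[CH:6]=[CH:9][CH2:2]2`: C2-C1 and C8-C5. The rest of the drawn bonding shifts with them. C1-C5 drops to a single bond, as do C2-C9 and C6-C8, while C9-C6 rises to a double bond. Reading the four-carbon chain from one end, C2 is a bare methylene end, and C8, at the other end, carries the chlorine. C1 carries the carbonyl group with its trifluoromethyl group, and C5, its partner in the double bond, carries a hydrogen; both belong to a five-membered ring. The four chain carbons, C1 and C5 close a new six-membered ring, fused to the old ring along C1-C5. As drawn, from left to right, this step is a Diels-Alder reaction. The ring that holds the reacting double bond sits under the diene's two inner atoms, and the group on that ring's reacting carbon points away from them. The transition state is s-cis: the oxygen of the carbonyl group on C1 lies on the same side of its bond to C1 as the double bond C1-C5.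

Three things stay open. How high is the saddle point on the way to this product? How much does that height depend on the level of theory applied to one fixed set of structures? And how much energy separates the two ends of the path?

For the numbers that come now, energies are given in electronic energy at ωB97M-V/def2-TZVP//B3LYP-D3(BJ)/def2-SVP in the gas phase and a barrier is counted from the separated molecules, unless something else is named. The calculation gives the step a 17.7 kcal/mol barrier above the separated molecules, in electronic energy at ωB97M-V/def2-TZVP//B3LYP-D3(BJ)/def2-SVP in the gas phase. Turning to the level of theory, one set of structures, the saddle point and the minima on both sides as optimised at B3LYP-D3(BJ)/def2-SVP, gives a barrier in electronic energy above the separated molecules in the gas phase of 9.8 kcal/mol at B3LYP-D3(BJ)/def2-SVP, 10.3 kcal/mol at B3LYP-D3(BJ)/6-31G(d), 17.5 kcal/mol at M06-2X/def2-TZVP, 8.4 kcal/mol at PBE0-D3(BJ)/def2-SVP and 17.7 kcal/mol at ωB97M-V/def2-TZVP. Each value can also be set against the level at which the geometries were optimised. In the first comparison, going from B3LYP-D3(BJ)/def2-SVP to B3LYP-D3(BJ)/6-31G(d)//B3LYP-D3(BJ)/def2-SVP, in electronic energy in the gas phase, moves the barrier, counted from the separated molecules, by 0.5 kcal/mol: the two values count as about the same. In the second, going from B3LYP-D3(BJ)/def2-SVP to M06-2X/def2-TZVP//B3LYP-D3(BJ)/def2-SVP, in electronic energy in the gas phase, raises the barrier, counted from the separated molecules, by 7.7 kcal/mol. In the third, going from B3LYP-D3(BJ)/def2-SVP to PBE0-D3(BJ)/def2-SVP//B3LYP-D3(BJ)/def2-SVP, in electronic energy in the gas phase, lowers the barrier, counted from the separated molecules, by 1.4 kcal/mol.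

The remaining question concerns where the step leads. The step has a reaction energy that comes to -38.8 kcal/mol between the minima at the two ends of the path, in electronic energy at ωB97M-V/def2-TZVP//B3LYP-D3(BJ)/def2-SVP in the gas phase. The path shows a reaction energy that comes to -34.1 kcal/mol between the minima at the two ends of the path, in electronic energy at B3LYP-D3(BJ)/def2-SVP in the gas phase.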